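The forecaster thought of the ring at once: five atoms, with two carbonyl groups side by side. We write the step on the board as drawn: `c1ccc([C:8]2=[CH:1][C:2](=[O:4])[C:7](=[O:9])[N:10]2c2ccoc2)cc1>>c1ccc(/[C:8]([CH:1]=[C:2]=[O:4])=[N:10]\c2ccoc2)cc1.[C-:7]#[O+:9]`. The step drawn here, read from left to right, is a loss of carbon monoxide from a pyrrole-2,3-dione to an imidoylketene.

Let us read the drawing slowly. C7 carries O9 and sits between C2 and N10. C2 carries O4 and is joined to C1, and C1 is double-bonded to C8. The phenyl group stands on C8 and the furyl group on N10. Two bonds break, N10-C7 and C7-C2, and C7 leaves with O9 as carbon monoxide. On the product side N10-C8 rises to a double bond, C2-C1 rises to a double bond, C7-O9 rises to a triple bond, and C1-C8 drops to a single bond.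

The forecaster reasoned about each ring bond in turn. The forecaster argued that the lone pair of N10 would be shared with C7 and would hold N10-C7 together. It reasoned that C7-C2 would be weak from the start, as a link between two electron-poor carbonyl carbons. It expected C7-C2 to be clearly the longer of the two at the saddle point, with N10-C7 somewhat shorter.

For the energy, the forecaster judged that breaking two ring bonds would cost more than the ketene and carbon monoxide would repay. It thought that conjugation from the phenyl group through the imine into the ketene would soften that cost. The forecaster reasoned that a small, electron-poor dione ring would ease the barrier. From these points it inferred a figure for the barrier. It reasoned that an endothermic step should have a late transition state.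

Now we go to the calculation and take the ring bonds one at a time. The optimised reactant has an N10-C7 distance of 1.41 Å at the reactant end of the path, and the saddle point has an N10-C7 distance of 2.12 Å at the transition state. On that bond, the forecast of 1.85 Å for N10-C7 is 0.27 Å shorter than the calculated value. The other ring bond starts from a C7-C2 distance of 1.56 Å at the reactant end of the path and reaches a C7-C2 distance of 2.25 Å at the transition state. The forecast of 2.15 Å for C7-C2 is 0.10 Å shorter than the calculated value and counts as a hit.

Next we turn to the bonding. Bond orders are Wiberg bond orders in the IAO basis and charges are IAO charges, at B3LYP-D3(BJ)/def2-SVP. The bond order of N10-C7 at the transition state, 0.29, and that of C7-C2, 0.25, are about the same. Around the ring the saddle point has N10-C8 with a bond order of 1.60 at the transition state, C2-C1 with a bond order of 1.50 and C1-C8 with a bond order of 1.17. The two carbon-oxygen bonds appear as C7-O9 with a bond order of 2.34 and O4-C2 with a bond order of 1.99. The atom that leaves shows a charge of 0.38 e on C7 at the reactant end of the path and a charge of 0.19 e on C7 at the transition state. Its ring neighbour shows a charge of 0.30 e on C2 at the reactant end of the path and a charge of 0.44 e on C2 at the transition state.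

How far have the ring bonds come? N10-C7 stands at 74% of its change in bond order, and C7-C2 stands at 71% of its change in bond order. The two breaking bonds have made 73% of their change in bond order on average. The path has a single stage. The blind forecast that the transition state would be late holds: the saddle point is late.

That leaves the energy on our board. Barriers are counted from the reactant at its lowest located minimum; unless something else is named they are given in electronic energy, in the gas phase, at ωB97M-V/def2-TZVP//B3LYP-D3(BJ)/def2-SVP. For the step as a whole we have a reaction energy in electronic energy between the separate, relaxed molecules of the two sides at ωB97M-V/def2-TZVP//B3LYP-D3(BJ)/def2-SVP in the gas phase that comes to 27.8 kcal/mol. How high is the climb? Keeping the structures of the saddle point and of the minima on both sides as B3LYP-D3(BJ)/def2-SVP gave them, the barrier in electronic energy above the reactant at its lowest located minimum in the gas phase is 41.1 kcal/mol at B3LYP-D3(BJ)/def2-SVP, 39.0 kcal/mol at B3LYP-D3(BJ)/6-31G(d), 39.4 kcal/mol at M06-2X/6-311+G(d,p), 42.9 kcal/mol at ωB97X-D/def2-TZVP and 40.3 kcal/mol at ωB97M-V/def2-TZVP. The blind forecast of 34.0 kcal/mol for the barrier in electronic energy above the reactant at its lowest located minimum at ωB97M-V/def2-TZVP//B3LYP-D3(BJ)/def2-SVP in the gas phase lies 6.3 kcal/mol under the calculated value.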